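`C[S@:8](=[O:1])[CH2:2][CH2:5]C(F)(F)F`

The sulfur atom S8 of `C[S@:8](=[O:1])[CH2:2][CH2:5]C(F)(F)F` bears a methyl group and the oxygen O1, and its third substituent is a two-carbon chain: the methylene carbon C2 is bonded to S8, and the neighbouring carbon C5 carries the trifluoromethyl group and two hydrogens, one of them named H5. The step as drawn is `C[S@:8](=[O:1])[CH2:2][CH2:5]C(F)(F)F>>C[S:8][OH:1].FC(F)(F)[CH:5]=[CH2:2]`. As drawn, from left to right, this step is a sulfoxide syn elimination.

The reactant is one neutral molecule with no ring, no formal charge is drawn on either side of the arrow, and S8 is drawn with a defined configuration. C2 stands between S8 and C5 and holds two hydrogens. C5 is the carbon that gives up a hydrogen, and C2 is the carbon that parts from sulfur. Along the chain O1, S8, C2, C5, H5, the oxygen and the hydrogen are the two ends, and these are the atoms that become bonded. The bond H5-O1 forms, while H5-C5 and C2-S8 break: one bond forms and two break. C5-C2, a single bond in the reactant, rises to a double bond, and S8-O1, drawn as a double bond, drops to a single bond. Two molecules result. In `C[S:8][OH:1]` the new bond is H5-O1: sulfur bears the methyl group and a hydroxyl oxygen, and this product has no stereocentre. In `FC(F)(F)[CH:5]=[CH2:2]` the new double bond joins C5 and C2: C5 bears the trifluoromethyl group and one hydrogen, and C2 is a methylene end. The methyl group on S8 and the trifluoromethyl group on C5 keep all their bonds.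

The geometries come from B3LYP-D3(BJ)/def2-SVP; the barriers, electronic energies in the gas phase, count from the reactant at its lowest located minimum. This step's barrier reads 22.8 kcal/mol at B3LYP/def2-SVP and 22.9 kcal/mol at B3LYP-D3(BJ)/def2-SVP, a move by +0.1 kcal/mol. Its class, 35 steps computed alike, has a median of +0.7 kcal/mol for that change, with eight of ten from -0.3 kcal/mol to +1.2 kcal/mol: this step lies inside that span. A next step of this class computed alike: its barrier at B3LYP/def2-SVP plus the class's median, give or take 1.0 kcal/mol, is what to expect at B3LYP-D3(BJ)/def2-SVP: it held in eight of ten or more of these steps. On this step itself 22.8 kcal/mol with the median added gives 23.5 kcal/mol, 0.6 kcal/mol from the 22.9 kcal/mol at B3LYP-D3(BJ)/def2-SVP: within that allowance; without the median added the miss is 0.1 kcal/mol; this step is one of the 35 steps counted. The def2-SVP basis is too small for the bonds of oxidised sulfur. On the same geometries the more reliable ωB97M-V/def2-TZVP gives this step a barrier of 33.9 kcal/mol.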